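Which bonds change when this tetrazole gives up dinitrogen, and what can I carry over to a further step of the same kind?

Let us take it slowly. Start with the groups at the reacting atoms in the drawing, `CC(C)(C)[n:1]1[n:5][cH:6][n:3][n:8]1>>CC(C)(C)[N-:1][N+:5]#[CH:6].[N:3]#[N:8]`: a tert-butyl group sits on N1, and one hydrogen sits on C6. The step drawn here, read from left to right, is a loss of dinitrogen from a 2-substituted tetrazole to a nitrile imine. The reactant is a five-membered ring of four nitrogens and one carbon, with N1 bonded to N5 and N8, and C6 bonded to N5 and N3. Two bonds break: C6-N3 and N1-N8. N3 and N8 make up the dinitrogen molecule, and N8-N3 rises to a triple bond. The other product is an open chain. In it N1 carries the formal negative charge and N5 the formal positive charge, C6 stands at the end of the chain, and C6-N5 rises to a triple bond.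

The structures are the gas-phase ones throughout, and a solvent model is laid on them in single-point calculations; each barrier stands above the reactant at its lowest located minimum; every barrier here is an electronic energy at B3LYP-D3(BJ)/def2-SVP. This step's barrier is 45.5 kcal/mol in the gas phase and 48.5 kcal/mol in a conductor-like polarizable continuum model of acetonitrile: the change of medium shifts the barrier by +3.0 kcal/mol. In the class as counted, 274 steps, the same change of medium shifts the barrier by +3.0 kcal/mol in the median, and by +1.0 kcal/mol to +3.6 kcal/mol in eight of ten; this step belongs to those counted and lies within that span. If a further step of this class is in question, the class's rule gives that step's barrier in the conductor-like model of acetonitrile as the one in the gas phase plus 3.0 kcal/mol; the margin on that is 2.0 kcal/mol (so far does the span reach from its median); what the margin covers is the shift's spread among the counted steps, not a model's error; with 2.0 kcal/mol of margin on 3.0 kcal/mol, eight cases of ten share the sign of the shift, while its size runs from +1.0 kcal/mol to +3.6 kcal/mol. Put to this step, the rule gives 45.5 kcal/mol plus 3.0 kcal/mol, or 48.5 kcal/mol: to the tenth the barrier computed in the conductor-like model of acetonitrile; with nothing added the gap would be 3.0 kcal/mol.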